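Two bonds to make and none to break in `C[C:6]#[N+:3][CH2-:2].C[C:1]#[C:9]C1OCCO1>>C[C:6]1=[N:3][CH2:2][C:9](C2OCCO2)=[C:1]1C`: C6-C1 and C2-C9. The step drawn here, read from left to right, is a 1,3-dipolar cycloaddition of a nitrile ylide to an alkyne. The nitrile ylide is `[CH2-:2][N+:3]#[C:6]C`: C6 carries a methyl group and is triply bonded to N3, which bears the formal positive charge, and N3 is singly bonded to C2, a methylene end that bears the formal negative charge. The alkyne, `C[C:1]#[C:9]C1OCCO1`, has C1 and C9 as its triply bonded carbons. C1 bears a methyl group. C9 bears a saturated five-membered ring with two oxygens, joined through the ring carbon that stands between both oxygens. The product `C[C:6]1=[N:3][CH2:2][C:9](C2OCCO2)=[C:1]1C` has a new five-membered ring of C6, N3, C2, C9 and C1, with formal charges gone: N3 is double-bonded to C6, C1 and C9 share a double bond, C6 is now bonded to C1, and C2 is a ring methylene bonded to C9. Counted from the complex of the two partners: electronic energies, gas phase, geometries from B3LYP-D3(BJ)/def2-SVP throughout. This step's barrier reads 12.8 kcal/mol at B3LYP-D3(BJ)/def2-SVP and 12.6 kcal/mol at B3LYP-D3(BJ)/def2-TZVP, a move by -0.2 kcal/mol. In its class 61 steps are computed alike, median move +0.4 kcal/mol; eight of ten moves range from -0.1 kcal/mol to +0.6 kcal/mol: this step lies under the lower end of that span. At +0.4 kcal/mol the class's median move adds little, so the allowance matters most; take what B3LYP-D3(BJ)/def2-SVP gives for the barrier of a next step computed alike, add the class's median, and the result estimates the B3LYP-D3(BJ)/def2-TZVP barrier within an allowance of 0.5 kcal/mol: the sum lay that near in eight of ten or more of the steps counted. Two distances for this step: 0.2 kcal/mol between its barriers at B3LYP-D3(BJ)/def2-SVP and at B3LYP-D3(BJ)/def2-TZVP as they stand, 0.6 kcal/mol once the median is added (13.2 kcal/mol): the latter is outside the allowance; for this one step adding the median widens the miss. The 61 steps counted include this step.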